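A: The bonds come from this drawing: `c1(/C=C2\SC(N(CC(=O)OCC)C2=O)=O)c([c:8]c(C(O)=O)cc1)OC[CH:6]=[CH2:7]>>O1C[C@@H:6]([CH2:7])[c:8]2c(ccc(/C=C3/C(N(CC(OCC)=O)C(S3)=O)=O)c12)C(=O)O`. C6-C8 forms, and no bond breaks. C7-C6 turns into a single bond.

B: What sits on the reacting atoms?

A: C8 is a carbon of the benzene ring with no hydrogen drawn on it, and it carries the unpaired electron. Its ring neighbours bear the carboxylic acid group and the oxygen of the allyl group. C6 is the inner alkene carbon, bonded to C7 and to the methylene next to that oxygen. C7 is the terminal methylene.

B: What kind of step is this, as drawn?

A: As drawn, the step is an attack of an aryl radical on an allyl group that closes a five-membered ring.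

B: And what does the drawing make of C7?

A: In the product, C7 is a methylene carrying the unpaired electron, attached to C6, which is now a ring atom with one hydrogen.

B: Two open questions, then. How close are C6 and C8 in the transition structure, and what has become of the double bond there?

A: The transition state has C6-C8 measuring 2.38 Å in the transition structure and C7-C6 at 1.34 Å at the saddle point.

B: Set that beside the two minima.

A: The calculation finds C7-C6 of length 1.32 Å at the reactant end. On the other side, the computed structure has C6-C8 measuring 1.53 Å at the end of the path and C7-C6 at 1.49 Å at the product end of the path.

B: What is the barrier?

A: The source of both energies and geometries is a neural network potential named OrbMol v2. Throughout, barriers start from the starting minimum, as gas-phase free energy (298 K and 1 atm, low modes after Grimme). The calculation puts this step at a barrier of 2.8 kcal/mol. The path started from a single starting conformer.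

B: And the energy of the step as a whole?

A: Computed, the step has a -33.5 kcal/mol reaction energy from start to end of the path. The potential imitates ωB97M-V with def2-TZVPD.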